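I start from the drawing, `C[C:1]#[CH:9].N#CCO[BH:7]OCC#N>>C[C:1](=[CH2:9])[B:7](OCC#N)OCC#N`, and from the bonds it demands: C1-B7 forms, C9-H7 forms, B7-H7 breaks. Now I read the partners. C1 carries the methyl group. C9 is the terminal carbon and holds one hydrogen. B7 carries H7 and two oxygens, and each oxygen leads through a methylene to a cyano group. C1-C9 is drawn triple on the left and double on the right. On the right, B7 is bonded to C1, and the former H7 is bonded to C9. That settles the connectivity.

As drawn, from left to right, this step is a hydroboration of an alkyne by a free monomeric borane, boron and hydrogen adding to one side over four centres.

The saddle point and the minima on both sides were optimised at B3LYP-D3(BJ)/def2-SVP. Every other level I meet here is a single point on those structures. So I have two questions. How high is the barrier at the level of the optimisation? And what number does each other level put on this same saddle point?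

The setting, unless another is named: electronic energy, B3LYP-D3(BJ)/def2-SVP, the gas phase, with a barrier measured from the separated molecules.

I begin at home. The calculation gives a 22.7 kcal/mol barrier in electronic energy above the separated molecules at B3LYP-D3(BJ)/def2-SVP in the gas phase. For the whole step I note a reaction energy that comes to -49.6 kcal/mol in electronic energy between the separate, relaxed molecules of the two sides at B3LYP-D3(BJ)/def2-SVP in the gas phase.

Next come two levels that share a functional and differ in basis set. I take them one after the other.

The saddle point now carries a 24.9 kcal/mol barrier in electronic energy above the separated molecules at M06-2X/6-311+G(d,p)//B3LYP-D3(BJ)/def2-SVP in the gas phase. The two sides of the step stand apart by a reaction energy that comes to -45.3 kcal/mol in electronic energy between the separate, relaxed molecules of the two sides at M06-2X/6-311+G(d,p)//B3LYP-D3(BJ)/def2-SVP in the gas phase. I write down the shift: set against B3LYP-D3(BJ)/def2-SVP, M06-2X/6-311+G(d,p)//B3LYP-D3(BJ)/def2-SVP raises the barrier, counted from the separated molecules, by 2.2 kcal/mol; both barriers are in electronic energy in the gas phase.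

On to the second basis set. Here I find a 25.7 kcal/mol barrier in electronic energy above the separated molecules at M06-2X/def2-TZVP//B3LYP-D3(BJ)/def2-SVP in the gas phase. The step as a whole shows a reaction energy that comes to -44.1 kcal/mol in electronic energy between the separate, relaxed molecules of the two sides at M06-2X/def2-TZVP//B3LYP-D3(BJ)/def2-SVP in the gas phase. Set against B3LYP-D3(BJ)/def2-SVP, M06-2X/def2-TZVP//B3LYP-D3(BJ)/def2-SVP raises the barrier, counted from the separated molecules, by 3.0 kcal/mol; both barriers are in electronic energy in the gas phase.

Now I keep that basis set and change the functional. What does this level say of the barrier? The answer is a 25.1 kcal/mol barrier in electronic energy above the separated molecules at ωB97M-V/def2-TZVP//B3LYP-D3(BJ)/def2-SVP in the gas phase. For the step I record a reaction energy that comes to -46.1 kcal/mol in electronic energy between the separate, relaxed molecules of the two sides at ωB97M-V/def2-TZVP//B3LYP-D3(BJ)/def2-SVP in the gas phase. Set against B3LYP-D3(BJ)/def2-SVP, ωB97M-V/def2-TZVP//B3LYP-D3(BJ)/def2-SVP raises the barrier, counted from the separated molecules, by 2.4 kcal/mol; both barriers are in electronic energy in the gas phase.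

One level remains, on the basis set of the optimisation, with yet another functional. What number does it give? I read a 21.1 kcal/mol barrier in electronic energy above the separated molecules at ωB97X-D/def2-SVP//B3LYP-D3(BJ)/def2-SVP in the gas phase. The two ends of the step give a reaction energy that comes to -51.2 kcal/mol in electronic energy between the separate, relaxed molecules of the two sides at ωB97X-D/def2-SVP//B3LYP-D3(BJ)/def2-SVP in the gas phase. Set against B3LYP-D3(BJ)/def2-SVP, ωB97X-D/def2-SVP//B3LYP-D3(BJ)/def2-SVP lowers the barrier, counted from the separated molecules, by 1.6 kcal/mol; both barriers are in electronic energy in the gas phase.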